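Let us begin with which groups sit where in `Cl[C:6]1=[CH:4]C[CH:5]=[CH:8]1.C/[N:7]=[CH:2]/c1cccc(F)c1>>C[N:7]1[C@H:4]2C[C@H:5]([CH:8]=[C:6]2Cl)[C@H:2]1c1cccc(F)c1`. On the ring, the chlorine stands on C6, right next to C4, and a methylene group joins C4 to C5. On the imine, N7 carries a methyl group, while C2 carries a hydrogen and a phenyl ring with fluorine in the meta position.

As drawn, from left to right, this step is a hetero-Diels-Alder reaction of a diene with a heterodienophile.

Two bonds form, C5-C2 and C4-N7. C2-N7, C6-C4 and C5-C8 each drop to a single bond, and C8-C6 rises to a double bond. The reacting atoms form a ring of six atoms at the transition state, and the path is the exo one.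

How high should this climb be? The forecaster reasoned that a neutral imine with nothing to activate it as an acceptor would make a poor frontier-orbital match with the diene. It thought the fluorine would help only slightly through induction. The forecaster judged that an uncatalysed imine cycloaddition should need clearly more than an all-carbon case with an activated alkene.

And the overall energy? The forecaster reasoned that two pi bonds would be traded for two sigma bonds. It expected a moderately downhill step, less exothermic than an all-carbon cycloaddition.

Now we need real energies. Unless the sentence names something else, read every energy as electronic energy at ωB97M-V/def2-TZVP on geometries from B3LYP-D3(BJ)/def2-SVP in the gas phase and every barrier as measured from the separated molecules.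

For our saddle point, the calculation arrives at a barrier of 22.9 kcal/mol at ωB97M-V/def2-TZVP//B3LYP-D3(BJ)/def2-SVP in the gas phase, in electronic energy, above the separated molecules. The blind forecast of 27.0 kcal/mol for the barrier in electronic energy above the separated molecules at ωB97M-V/def2-TZVP//B3LYP-D3(BJ)/def2-SVP in the gas phase turned out 4.1 kcal/mol too high.

Next we keep the structures and change the method. One set of structures, the saddle point and the minima on both sides as optimised at B3LYP-D3(BJ)/def2-SVP, gives a barrier in electronic energy above the separated molecules in the gas phase of 17.3 kcal/mol at B3LYP-D3(BJ)/def2-SVP, 22.3 kcal/mol at B3LYP-D3(BJ)/def2-TZVP, 25.4 kcal/mol at ωB97X-D/def2-TZVP and 22.9 kcal/mol at ωB97M-V/def2-TZVP. We mark two of those gaps on the board. Set against B3LYP-D3(BJ)/def2-SVP, B3LYP-D3(BJ)/def2-TZVP//B3LYP-D3(BJ)/def2-SVP raises the barrier, counted from the separated molecules, by 5.0 kcal/mol; both barriers are in electronic energy in the gas phase. Set against B3LYP-D3(BJ)/def2-SVP, ωB97X-D/def2-TZVP//B3LYP-D3(BJ)/def2-SVP raises the barrier, counted from the separated molecules, by 8.1 kcal/mol; both barriers are in electronic energy in the gas phase.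

Where does the step lead? The calculation ends with a -12.1 kcal/mol reaction energy at ωB97M-V/def2-TZVP//B3LYP-D3(BJ)/def2-SVP in the gas phase, in electronic energy, between the minima at the two ends of the path. We also note a -8.3 kcal/mol reaction energy at B3LYP-D3(BJ)/def2-SVP in the gas phase, in electronic energy, between the minima at the two ends of the path. We add a -18.1 kcal/mol reaction energy at ωB97M-V/def2-TZVP//B3LYP-D3(BJ)/def2-SVP in the gas phase, in electronic energy, between the separate, relaxed molecules of the two sides. The blind forecast of -18.0 kcal/mol for the reaction energy in electronic energy between the separate, relaxed molecules of the two sides at ωB97M-V/def2-TZVP//B3LYP-D3(BJ)/def2-SVP in the gas phase turned out 0.1 kcal/mol too high, which counts as a hit.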